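`COC(=O)C[N+:4]([BH-:3](C)C)=[CH2:2]`

Note to self, read the drawing before anything else. N4 carries three groups: a methylene group that leads on to a methyl ester, the boron B3, and the end carbon C2, which has two hydrogens and a double bond to N4. B3 carries two methyl groups and the hydrogen H3. N4 has the formal positive charge and B3 the formal negative charge. Drawn out, the step is `COC(=O)C[N+:4]([BH-:3](C)C)=[CH2:2]>>COC(=O)C[N:4]([B:3](C)C)[CH3:2]`. The step drawn here, read from left to right, is a hydride shift from boron to carbon in the Lewis adduct of a borane and an imine. The step starts from the Lewis adduct of the borane and the imine, and the B-N bond stays; the saddle point and the path are computed here for that adduct alone, in the gas phase. Now the bonds. In the reactant, B3 and C2 are both bonded to N4, which puts H3 three bonds from C2 along the chain H3, B3, N4, C2. H3 passes from B3 to C2: B3-H3 breaks and the new bond H3-C2 forms. C2-N4 drops to a single bond. On the right-hand side, C2 carries three hydrogens and is a methyl group on N4. B3 has three bonds there, to its two methyl groups and to N4. Neither B3 nor N4 bears a formal charge in the product. No structure was relaxed in a solvent model: each such model acts on the gas-phase geometries as they are; the barriers told here are electronic energies, all at B3LYP-D3(BJ)/def2-SVP; every barrier is taken from the reactant at its lowest located minimum. The barrier of this step is 27.3 kcal/mol in the gas phase, 30.0 kcal/mol in a conductor-like polarizable continuum model of acetonitrile: a change of +2.7 kcal/mol. Among the steps counted for the class, 108 in all, the median shift of the barrier is +2.7 kcal/mol; eight of ten lie between +1.9 kcal/mol and +3.3 kcal/mol; this step is one of the counted; it lies within that span. Should a further step of the class come up, the estimate of the barrier in the conductor-like model of acetonitrile is the value in the gas phase plus 2.7 kcal/mol; the margin that goes with the estimate is 0.8 kcal/mol, the span's greatest distance from the median; the margin is on the shift alone, not on how true the continuum model is. Put to this step, the rule gives 27.3 kcal/mol plus 2.7 kcal/mol, or 30.0 kcal/mol: to the tenth the barrier computed in the conductor-like model of acetonitrile; had nothing been added, 2.7 kcal/mol would lie between the two.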